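The bonds that have to be made, and the multiple bonds that have to give up order, carry their atom labels in the reaction as drawn: `Br[C:2]#[N+:9][O-:5].CO[C:1]1=[CH:3]CCCC1=O>>CO[C@@:1]12C(=O)CCC[C@@H:3]1[C:2](Br)=[N:9][O:5]2`. As drawn, from left to right, this step is a 1,3-dipolar cycloaddition of a nitrile oxide to an alkene.

Two bonds form: C2-C3 and O5-C1. One partner, `[O-:5][N+:9]#[C:2]Br`, is a nitrile oxide. Its carbon, C2, carries a bromine atom and is triple-bonded to N9. N9 bears a formal positive charge and is joined to O5, which bears a formal negative charge. The other partner, `CO[C:1]1=[CH:3]CCCC1=O`, is a cyclic ketone with a six-membered ring, and the alkene of the class lies in that ring, between C1 and C3. C1 carries a methoxy group and is joined directly to the ketone carbon. C3 carries one hydrogen, and three methylene groups link it round to the ketone carbon.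

The two alkene carbons are therefore different, and the drawn reaction pairs them in one particular way: O5 goes to the methoxy-bearing C1, and C2 goes to the hydrogen-bearing C3. In the same step, C2-N9 goes from a triple to a double bond and C3-C1 drops to a single bond.

The product, `CO[C@:1]12[O:5][N:9]=[C:2](Br)[C@H:3]1CCCC2=O`, holds a new five-membered ring of C1, C3, C2, N9 and O5, fused to the six-membered ring at C1 and C3. C1 now bears O5 beside its methoxy group and the ketone carbon, C2 keeps its bromine atom, and the formal charges on N9 and O5 are gone. C1 and C3 are drawn as stereocentres.

Electronic energies in the gas phase, barriers from the complex of the two partners; both levels on geometries from B3LYP-D3(BJ)/def2-SVP. Counted from the separated molecules this step's barrier at B3LYP-D3(BJ)/def2-SVP is 0.4 kcal/mol: the two first bind to a complex 6.2 kcal/mol below them, and it is from that complex that the climb to the saddle point starts; so the barriers here count from it. Keep basis-set superposition in mind: with a double-zeta basis, partners that sit close use each other's basis functions, so the complex and the saddle point both come out a few kcal/mol too low relative to the separated molecules. Between B3LYP-D3(BJ)/def2-SVP and ωB97M-V/def2-TZVP this step's barrier moves by +4.0 kcal/mol: from 6.6 kcal/mol to 10.6 kcal/mol. In its class, 1,474 steps computed alike, the same change comes to +2.7 kcal/mol in the median and to between +1.7 kcal/mol and +3.5 kcal/mol in eight of ten: this step lies over the upper end of that span. What to allow for on a next step of this class computed alike: 1.0 kcal/mol around the barrier at B3LYP-D3(BJ)/def2-SVP with the class's median added, as in eight of ten or more of these steps. For this step the sum is 9.3 kcal/mol and the barrier at ωB97M-V/def2-TZVP 10.6 kcal/mol: 1.3 kcal/mol apart, outside the allowance; without the median added the miss is 4.0 kcal/mol; this step is one of the 1,474 steps counted.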